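Look at the step as drawn, `C[C:6]#[N+:1][N-:8]/[CH:5]=[N:3]/c1ccccc1F>>C[c:6]1[n:1][n:8][cH:5][n:3]1-c1ccccc1F`. One new bond has to be made, C6-N3, and no bond has to break. Now look at its neighbours. C5-N3 is drawn double on the left and drops to a single bond on the right. N8-C5 is drawn single on the left and rises to a double bond. C6-N1 is drawn triple on the left and stands in the ring on the right. What does that give you? An open chain on the left, and on the right a new ring of five atoms carrying the methyl group and the fluorophenyl group. The step drawn here, read from left to right, is a ring closure of an N-imidoyl nitrile imine to a 4H-1,2,4-triazole.

So how high is the barrier of this step? When someone quotes you that barrier, which number do they mean? Does it move with the kind of energy, with the level, with the medium? Let us fix a starting point. The level is ωB97M-V/def2-TZVP//B3LYP-D3(BJ)/def2-SVP in the gas phase, the energies are given in electronic energy and a barrier is counted from the reactant at its lowest located minimum, unless something else is named. For this saddle point the calculation finds a barrier of 3.2 kcal/mol above the reactant at its lowest located minimum, in electronic energy at ωB97M-V/def2-TZVP//B3LYP-D3(BJ)/def2-SVP in the gas phase.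

Add the zero-point energy, and what do you get? You get a barrier of 2.8 kcal/mol above the reactant at its lowest located minimum, in electronic energy with zero-point energy at ωB97M-V/def2-TZVP//B3LYP-D3(BJ)/def2-SVP in the gas phase. The enthalpy of activation is the difference in enthalpy between the saddle point and the reactant, with zero-point energy, thermal energy and the pressure-volume term counted in. For this step you find a barrier of 2.1 kcal/mol above the reactant at its lowest located minimum, in enthalpy at ωB97M-V/def2-TZVP//B3LYP-D3(BJ)/def2-SVP in the gas phase. Take free energy with every mode treated as harmonic, and the step shows a barrier of 4.5 kcal/mol above the reactant at its lowest located minimum, in free energy (harmonic, 1 atm) at ωB97M-V/def2-TZVP//B3LYP-D3(BJ)/def2-SVP in the gas phase. What about the low modes? Treated after Grimme, they give a barrier of 3.7 kcal/mol above the reactant at its lowest located minimum, in free energy (low modes after Grimme, 1 atm) at ωB97M-V/def2-TZVP//B3LYP-D3(BJ)/def2-SVP in the gas phase. And the standard state? Change it, and the harmonic treatment gives a barrier of 4.5 kcal/mol above the reactant at its lowest located minimum, in free energy (harmonic, 1 M) at ωB97M-V/def2-TZVP//B3LYP-D3(BJ)/def2-SVP in the gas phase. The low-mode treatment then gives a barrier of 3.7 kcal/mol above the reactant at its lowest located minimum, in free energy (low modes after Grimme, 1 M) at ωB97M-V/def2-TZVP//B3LYP-D3(BJ)/def2-SVP in the gas phase.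

Now keep the geometries and change the level: the barrier in electronic energy above the reactant at its lowest located minimum in the gas phase, always with the saddle point and the minima on both sides as optimised at B3LYP-D3(BJ)/def2-SVP, comes to 4.2 kcal/mol at B3LYP-D3(BJ)/def2-SVP, 3.1 kcal/mol at B3LYP-D3(BJ)/6-31G(d), 4.4 kcal/mol at M06-2X/6-311+G(d,p), 3.7 kcal/mol at ωB97X-D/6-311+G(d,p) and 3.2 kcal/mol at ωB97M-V/def2-TZVP. How does each level compare with the one that made the geometries? Take them in turn. From B3LYP-D3(BJ)/def2-SVP to B3LYP-D3(BJ)/6-31G(d)//B3LYP-D3(BJ)/def2-SVP the barrier, counted from the reactant at its lowest located minimum, falls by 1.1 kcal/mol; both barriers are in electronic energy in the gas phase. Next, from B3LYP-D3(BJ)/def2-SVP to M06-2X/6-311+G(d,p)//B3LYP-D3(BJ)/def2-SVP the barrier, counted from the reactant at its lowest located minimum, moves by 0.2 kcal/mol: the two values count as about the same; both barriers are in electronic energy in the gas phase. Then, from B3LYP-D3(BJ)/def2-SVP to ωB97X-D/6-311+G(d,p)//B3LYP-D3(BJ)/def2-SVP the barrier, counted from the reactant at its lowest located minimum, moves by 0.5 kcal/mol: the two values count as about the same; both barriers are in electronic energy in the gas phase.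

What happens when you surround the molecule with a continuum? The barrier, counted from the reactant at its lowest located minimum, rises by 1.6 kcal/mol on the way from the gas phase into a conductor-like polarizable continuum model of acetonitrile, at B3LYP-D3(BJ)/def2-SVP, in electronic energy. With the second model of that solvent, the barrier, counted from the reactant at its lowest located minimum, rises by 1.6 kcal/mol on the way from the gas phase into the SMD (solvation model based on density) continuum model of acetonitrile, at B3LYP-D3(BJ)/def2-SVP, in electronic energy. Now the other solvent. The barrier, counted from the reactant at its lowest located minimum, moves by 0.8 kcal/mol on the way from the gas phase into a conductor-like polarizable continuum model of toluene, at B3LYP-D3(BJ)/def2-SVP, in electronic energy: the two values count as about the same. With its second model, the barrier, counted from the reactant at its lowest located minimum, moves by 1.0 kcal/mol on the way from the gas phase into the SMD (solvation model based on density) continuum model of toluene, at B3LYP-D3(BJ)/def2-SVP, in electronic energy: the two values count as about the same.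

Where does the step lead? The step has a -49.3 kcal/mol reaction energy between the minima at the two ends of the path, in electronic energy at B3LYP-D3(BJ)/def2-SVP in the gas phase. It also has a -56.5 kcal/mol reaction energy between the minima at the two ends of the path, in electronic energy at ωB97M-V/def2-TZVP//B3LYP-D3(BJ)/def2-SVP in the gas phase.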